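`N#CC[N:8]=[N+:4]=[N-:9].C[C:2]#[C:5]C#N`

Two bonds have to be made: N8-C2 forms and N9-C5 forms. Nothing has to be broken outright, as a look at the drawn structures shows. The azide is `N#CC[N:8]=[N+:4]=[N-:9]`, with N8 carrying the cyanomethyl group, N4 in the middle with a formal positive charge, and N9 at the end with a formal negative charge. The alkyne is `C[C:2]#[C:5]C#N`, where C2 bears the methyl group and C5 bears the cyano group. The product is the triazole `C[c:2]1[n:8](CC#N)[n:4][n:9][c:5]1C#N`. In it N8 is joined to the methyl-bearing C2 and N9 to the cyano-bearing C5, so a ring of five atoms closes: C2, N8, N4, N9, C5.

That is all the drawings tell. What remains open? Does the path run through one stage or through several? Where on the path does the transition state lie? How far have the two new bonds come there, and does one of them stand ahead of the other? How high is the climb?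

A sceptic wants the terms fixed, then the numbers. On the measure of bonding, by bond order is meant the Wiberg bond order in the IAO basis. On the energies, what follows is electronic energy at B3LYP-D3(BJ)/def2-SVP in the gas phase wherever nothing else is named, with each barrier counted from the complex of the two partners.

The number of stages is the thing to settle at the start, and the path runs in one stage. There is then a single saddle point to locate, in which the reacting atoms form a ring of five atoms. Its place is plain enough: the transition state comes at 30% of the stretch of the path in which the bonds change. What has to be known about this point is the separation of each nitrogen end from its carbon and the bond order across each gap. The computed path answers: at 30% of the stretch of the path in which the bonds change the electronic energy at B3LYP-D3(BJ)/def2-SVP in the gas phase is 23.2 kcal/mol above the complex of the two partners, with N8-C2 at 2.12 Å (bond order 0.31), N9-C5 at 2.26 Å (0.26). Read as a position, judged by how far the bond changes have come, the transition state is early. On the question of the two new bonds against each other, N8-C2 and N9-C5 are about equally far along at the transition state.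

Is each new bond still on its way at a point beyond the top, and where does the energy stand relative to the complex there? The same two distances and bond orders are the things to look at. In the calculation, at 73% of the stretch of the path in which the bonds change the electronic energy at B3LYP-D3(BJ)/def2-SVP in the gas phase is 11.4 kcal/mol below the complex of the two partners, with N8-C2 at 1.63 Å (bond order 0.92), N9-C5 at 1.77 Å (0.85).

The marks of the two bonds along the stretch can also be given, each for itself: N8-C2 is half changed at 53% of the stretch of the path in which the bonds change, and N9-C5 is half changed at 58% of that stretch.

There remains the height of the climb, and a careful reader asks how it stands with a second method on the same geometry. The path's own top corresponds to a barrier in electronic energy above the complex of the two partners at B3LYP-D3(BJ)/def2-SVP in the gas phase that comes to 23.2 kcal/mol. The second method yields a barrier in electronic energy above the complex of the two partners at ωB97M-V/def2-TZVP//B3LYP-D3(BJ)/def2-SVP in the gas phase that comes to 26.2 kcal/mol.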